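`CC(C)/[CH:1]=[S+:9]/[O-:2].C1COC(C[C:8]#[CH:4])O1`

Read off the drawing, an isopropyl group and one hydrogen sit on C1 of the sulfine, and a methylene group carrying a dioxolane ring sits on C8 of the alkyne: `CC(C)/[CH:1]=[S+:9]/[O-:2].C1COC(C[C:8]#[CH:4])O1>>CC(C)[C@@H:1]1[S:9][O:2][C:8](CC2OCCO2)=[CH:4]1`. As drawn, from left to right, this step is a 1,3-dipolar cycloaddition of a sulfine (a thiocarbonyl oxide) to an alkyne. The sulfine `CC(C)/[CH:1]=[S+:9]/[O-:2]` is built on a chain of three atoms: C1, S9 and O2. C1 is double-bonded to S9; S9 carries a formal positive charge, and O2, bound to S9 alone, carries a formal negative charge. Apart from S9, C1 has no heteroatom on it, and the isopropyl group joins it through a branched carbon that bears two methyl groups and one hydrogen. The alkyne `[CH:4]#[C:8]CC1OCCO1` has a terminal triple bond, C4-C8. C4 bears one hydrogen and nothing else. C8 bears the methylene group, which links the triple bond to the acetal carbon of the dioxolane, a five-membered ring in which two oxygen atoms flank that carbon. This acetal unit takes no part in the bond changes as drawn. Two bonds form: C1-C4 and O2-C8. The terminal carbon C4 is thus joined to the carbon of the sulfine, and the substituted carbon C8 to its oxygen. C1-S9 drops to a single bond, and C4-C8 drops to a double bond. S9-O2 is drawn single on both sides. At the saddle point the reacting atoms form a ring of five atoms. The product `CC(C)[C@H:1]1[CH:4]=[C:8](CC2OCCO2)[O:2][S:9]1` contains a new five-membered ring with no formal charges: C1 is now a stereocentre bearing the isopropyl group and its hydrogen, and C8 bears O2 and the methylene group. The geometries come from B3LYP-D3(BJ)/def2-SVP; the barriers, electronic energies in the gas phase, count from the separated molecules. +8.4 kcal/mol: by so much this step's barrier moves from B3LYP-D3(BJ)/def2-SVP, 8.8 kcal/mol, to B3LYP-D3(BJ)/def2-TZVP, 17.2 kcal/mol. The 511 steps of its class computed alike show +8.2 kcal/mol in the median for that change, eight of ten between +6.9 kcal/mol and +9.8 kcal/mol: this step lies inside that span. What to allow for on a next step of this class computed alike: 1.6 kcal/mol around the barrier at B3LYP-D3(BJ)/def2-SVP with the class's median added, as in eight of ten or more of these steps. For this step the sum is 17.0 kcal/mol and the barrier at B3LYP-D3(BJ)/def2-TZVP 17.2 kcal/mol: 0.2 kcal/mol apart, within the allowance.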